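Two bonds to be made and two to be broken stand in this reaction, `[CH3:8][OH:5].C[C@@H](c1ccccc1Cl)[CH:7]=[O:6]>>[CH2:8]=[O:5].C[C@@H](c1ccccc1Cl)[CH2:7][OH:6]`: H8-C7 and H5-O6 form, and H8-C8 and O5-H5 break. The alcohol on the left is methanol, `CO`, and its partner is an aldehyde, `C[C@H](C=O)c1ccccc1Cl`. The step drawn here, read from left to right, is an uncatalysed transfer of two hydrogens from an alcohol to a carbonyl group.

Consider the reacting atoms one at a time, as drawn. In methanol, C8 carries three hydrogens, H8 among them, and its fourth bond goes to O5. O5 carries H5 and has no partner beyond C8 and H5. Thus the alcohol brings no group to its reacting atoms: only hydrogens stand on C8. The aldehyde is the substituted partner. C7 carries one hydrogen, is joined to O6 and is bonded to a neighbouring carbon of the chain. O6 is bonded to C7 alone. That neighbouring carbon is a stereocentre, and it bears a methyl group, a hydrogen and an ortho-chlorophenyl group. In that group, the six-membered benzene ring has its chlorine on the ring carbon adjacent to the one attached to the stereocentre. The substituents therefore sit one atom away from C7, and none of them stands on a reacting atom.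

H8 leaves C8 for C7, and H5 leaves O5 for O6. C8-O5 rises to a double bond, and C7-O6 drops to a single bond. The two hydrogens thus start on one bonded pair of atoms, C8 and O5, and end on another, C7 and O6. The products are formaldehyde, `[CH2:8]=[O:5]`, in which C8 keeps its two remaining hydrogens, and a primary alcohol, `C[C@H]([CH2:7][OH:6])c1ccccc1Cl`, in which C7 carries the former H8 beside its original hydrogen and O6 carries the former H5. The carbonyl group has passed from one carbon to the other, and C7 now belongs to a hydroxymethyl group. None of the bonds of the stereocentre changes, and the chlorophenyl group stands on it on both sides of the arrow.

The drawing gives the two ends of the step. Where the saddle point stands on the path between those ends is a question for the calculation.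

A bond's progress is the share made of its change in Wiberg bond order from end to end of the path; the energies, electronic, in the gas phase, at B3LYP-D3(BJ)/def2-SVP, count from the complex of the two partners. 30.0 kcal/mol is the barrier, +1.9 kcal/mol the reaction energy. The saddle point has H8-C7 at 1.34 Å (bond order 0.47), H5-O6 at 1.19 Å (bond order 0.43), H8-C8 at 1.35 Å (bond order 0.46) and O5-H5 at 1.19 Å (bond order 0.44). The 93 steps of its class, computed alike, have a median of 51% for how far the four forming and breaking bonds have come at the saddle point, and eight of ten lie between 48% and 53%; here it is 51% on the mean: this step lies inside that span. Cut in two at their median reaction energy, +5.8 kcal/mol, these steps part so: the less uphill half has its saddle points at a median of 50%, the other half at 52%: in this class the bonds have come less far at the saddle points of the less uphill steps; this step is of the less uphill half. Beside two other classes computed alike, from the most downhill on, each with its median reaction energy and the median of how far the bonds have come at its saddle points: 59 steps of the kind a 1,3-dipolar cycloaddition of a nitrile oxide to a nitrile: -52.5 kcal/mol, 21%; 56 steps of the kind a 1,3-dipolar cycloaddition of a nitrile sulfide to a carbonyl group: -23.5 kcal/mol, 32%; this step's own class, 93 steps: +5.8 kcal/mol, 51%. Within 3 points of the median of this step's class: there lie eight of ten or more of its steps, and so much a next step of the class has to allow for; less far the less uphill that next step is. At the more reliable ωB97M-V/def2-TZVP the median reaction energy for the 1,3-dipolar cycloaddition of a nitrile sulfide to a carbonyl group would be about -36 kcal/mol in place of -23.5 kcal/mol.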